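The 3-cyanophenyl member: `C/[N+:1]([O-:8])=[CH:7]/c1cccc(C#N)c1.[CH:6]#[CH:4]>>C[N:1]1[O:8][CH:4]=[CH:6][C@@H:7]1c1cccc(C#N)c1`. The methyl member: `C/[CH:7]=[N+:1](/C)[O-:8].[CH:6]#[CH:4]>>C[C@@H:7]1[N:1](C)[O:8][CH:4]=[CH:6]1`. As drawn, from left to right, either reaction is a 1,3-dipolar cycloaddition of a nitrone to an alkyne.

Both reactions share the same alkyne, acetylene, whose carbons C4 and C6 are joined by a triple bond and each carry one hydrogen. They also share the core of the nitrone: N1 carries a methyl group and the formal positive charge, O8 is bonded to N1 and carries the formal negative charge, and N1 is doubly bonded to C7, which holds one hydrogen. In each reaction two bonds form: C7-C6 joins the nitrone carbon to one alkyne carbon, and O8-C4 joins the nitrone oxygen to the other. No bond breaks. C7-N1 drops to a single bond, and C6-C4, triple in the alkyne, is double in the product. The one group that is changed sits directly on C7, an atom that gains a bond. In the 3-cyanophenyl member it is a benzene ring bonded to C7, with a cyano group meta to that attachment; in the methyl member it is a methyl group. Each product is a neutral five-membered ring running N1, O8, C4, C6, C7, in which C7 is a stereocentre bearing the varied group.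

A gap is called only where it is larger than 1.0 kcal/mol; a barrier means, for both members, the height above the separated molecules; one set of geometries, from the gas phase, serves both media; the barriers are given in electronic energy, all of them at B3LYP-D3(BJ)/def2-SVP. In the gas phase the barrier is 11.4 kcal/mol for the 3-cyanophenyl member and 9.6 kcal/mol for the methyl member: the two lie 1.8 kcal/mol apart, and the methyl member has the lower barrier. For the 3-cyanophenyl member the barrier in a conductor-like polarizable continuum model of toluene is 13.4 kcal/mol, for the methyl member it is 11.8 kcal/mol; the gap is 1.6 kcal/mol, and the lower barrier is the methyl member's. Set against the gas phase, the conductor-like model of toluene moves the 3-cyanophenyl member's barrier by +2.0 kcal/mol and the methyl member's by +2.2 kcal/mol; the methyl member's barrier less the 3-cyanophenyl member's makes a gap of -1.8 kcal/mol before the change and of -1.6 kcal/mol after, a move of 0.2 kcal/mol. Over 266 counted pairs, made of 274 reactions of this class, by size, the median move is 2.2 kcal/mol for a barrier and 0.2 kcal/mol for a gap, and eight gaps of ten move by 0.4 kcal/mol or less; of the 183 pairs whose gap is called in the gas phase, the order in the conductor-like model of toluene is the same in 173, the reverse in none and too close to call in 10; this pair is one of those counted. For a further pair of this class, the gap in the gas phase carries over to the conductor-like model of toluene as it is, within 0.4 kcal/mol in eight cases of ten; a barrier by itself moves by 2.2 kcal/mol in the median, at least twice as far as a gap (0.2 kcal/mol); what is counted is what the change of medium does to a pair's gap, not the error of the continuum model. This pair's gap moves by 0.2 kcal/mol, within the allowance of 0.4 kcal/mol; the methyl member has the lower barrier in the gas phase and in the conductor-like model of toluene alike: the order holds.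

How often such an estimate holds was counted on some computed cases of the class; for further cases it may hold less often.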